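`CO[C:1]1=[C:8](O[Si](C)(C)C)[CH2:2][C:5](=O)[O:7][CH2:3]1>>CO[C:1]([C:8](O[Si](C)(C)C)=[CH2:2])=[CH2:3].O=[C:5]=[O:7]`

`CC[C:8]1=[C:1](OC)[CH2:3][O:7][C:5](=O)[CH2:2]1>>CC[C:8]([C:1](OC)=[CH2:3])=[CH2:2].O=[C:5]=[O:7]`

The two reactions drawn here belong to one class: read from left to right, each is a retro-hetero-Diels-Alder loss of carbon dioxide from a 3,6-dihydro-2-pyranone to a diene.

The single change between the two structures is the group on C8: the trimethylsiloxy member carries a trimethylsiloxy group there, bound through its oxygen, and the ethyl member carries an ethyl group. Everything else in the two reactants is identical. Each reactant is a six-membered cyclic ester. Going round the ring, C1 is doubly bonded to C8, C8 is joined to the methylene C2, C2 to the carbonyl carbon C5, C5 to the ring oxygen O7, O7 to the methylene C3, and C3 back to C1. C1 bears a methoxy group in both members. In both reactions two ring bonds break, C2-C5 and C3-O7, and no new bond forms between atoms that were apart. C2-C8 rises to a double bond, C1-C3 rises to a double bond, C8-C1 drops to a single bond and O7-C5 rises to a double bond. The changed group sits on an atom that keeps all its neighbours: C8 breaks no bond itself, and it stands directly next to C2, where a bond breaks. The products are carbon dioxide, built from C5, O7 and the carbonyl oxygen, and an open-chain diene with methylene ends C2 and C3; its inner carbons C8 and C1 carry the changed group and the methoxy group.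

At 1.0 kcal/mol or less a gap counts as too close to call; each structure is the one optimised at B3LYP-D3(BJ)/def2-SVP, whatever the level of its energy; every barrier below is an electronic energy in the gas phase; both members' barriers are counted from the reactant at its lowest located minimum.

For the trimethylsiloxy member the barrier at B3LYP-D3(BJ)/def2-SVP is 30.8 kcal/mol, for the ethyl member it is 36.4 kcal/mol; the trimethylsiloxy member's is the lower by 5.6 kcal/mol.

At B3LYP-D3(BJ)/def2-TZVP, the trimethylsiloxy member has a barrier of 29.0 kcal/mol and the ethyl member one of 34.1 kcal/mol: the two lie 5.1 kcal/mol apart, and the trimethylsiloxy member has the lower barrier.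

With the change of level the trimethylsiloxy member's barrier moves by -1.8 kcal/mol and the ethyl member's by -2.3 kcal/mol; with its sign, as the ethyl member's barrier less the trimethylsiloxy member's, the gap reads +5.6 kcal/mol and then +5.1 kcal/mol: a move of 0.5 kcal/mol.

Across 387 counted pairs of 306 reactions in this class, the same change of level moves a barrier by 3.0 kcal/mol in the median and a pair's gap by 0.4 kcal/mol, sizes without sign; eight of ten gaps move by 0.8 kcal/mol or less; the order that is called at B3LYP-D3(BJ)/def2-SVP, in 267 pairs, stands at B3LYP-D3(BJ)/def2-TZVP in 244, is turned round in none and is too close to call in 23; this pair is among those counted.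

When a further pair of the class is taken up, the gap at B3LYP-D3(BJ)/def2-TZVP is estimated as the gap at B3LYP-D3(BJ)/def2-SVP, plus or minus 0.8 kcal/mol in eight cases of ten; a single barrier is another matter: its median move, 3.0 kcal/mol, is at least twice the gap's, 0.4 kcal/mol; what is counted is what the change of level does to a pair's gap, not the error of either level.

Worked on this pair: a move of 0.5 kcal/mol, within the allowance of 0.8 kcal/mol; and the order stands: the lower barrier is the trimethylsiloxy member's at B3LYP-D3(BJ)/def2-SVP and at B3LYP-D3(BJ)/def2-TZVP.

How often such an estimate holds was counted on some computed cases of the class; for further cases it may hold less often.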